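In `COC(=O)[c:4]1[n:2][n:9][cH:5][n:6][n:10]1.c1cncc([C:8]#[CH:3])c1>>COC(=O)[C@@:4]12[N:2]=[N:9][C@@H:5]([N:6]=[N:10]1)[C:8](c1cccnc1)=[CH:3]2` the bonds to be made are C4-C3 and C5-C8, both between carbons. The step drawn here, read from left to right, is a Diels-Alder reaction of an azine with an alkyne. The azine `COC(=O)[c:4]1[n:2][n:9][cH:5][n:6][n:10]1` is a tetrazine: a six-membered ring of four nitrogens and two carbons, with a methyl ester group on one ring carbon and a hydrogen on the other. The alkyne `[CH:3]#[C:8]c1cccnc1` is a pyridine ring bearing an ethynyl group, whose end carbon carries a hydrogen. In the azine, the ester group stands on C4, flanked by N2 and N10, and the hydrogen stands on C5, flanked by N9 and N6. In the alkyne, C8 carries the pyridyl group and C3 is the terminal carbon. The new bond C4-C3 therefore joins the ester-bearing carbon to the terminal alkyne carbon, and C5-C8 joins the hydrogen-bearing ring carbon to the pyridyl-bearing alkyne carbon. None of the ring bonds of the azine breaks as drawn. Instead, C4-N2, C4-N10, C5-N6 and C5-N9 each drop to a single bond, while N2-N9 and N10-N6 each rise to a double bond. C3-C8, a triple bond in the alkyne, is a double bond on the product side. The product `COC(=O)[C@:4]12[CH:3]=[C:8](c3cccnc3)[C@H:5]([N:6]=[N:10]1)[N:9]=[N:2]2` is bicyclic: C4 and C5 are its bridgeheads, linked by three two-atom bridges, N2-N9, N10-N6 and C3-C8. The comparison is of electronic energies in the gas phase; by reaction energy is meant the difference between the separate, relaxed molecules of the two sides; one set of geometries, optimised at B3LYP-D3(BJ)/def2-SVP, serves both levels. At M06-2X/def2-TZVP this step's reaction energy is -40.7 kcal/mol; at ωB97M-V/def2-TZVP it is -43.9 kcal/mol; that is a shift of -3.2 kcal/mol. For this class (182 counted steps), the shift has a median of -3.1 kcal/mol, eight of ten from -4.0 kcal/mol to -2.2 kcal/mol; this step, one of those counted, lies inside that span. With a further step of this class in hand, take 3.1 kcal/mol off its reaction energy at M06-2X/def2-TZVP to estimate the one at ωB97M-V/def2-TZVP, with a margin of 0.9 kcal/mol, as far as that span reaches from the median; the margin tells how well the one level can stand in for the other in this class, not how accurate either is. On this step: -40.7 kcal/mol less 3.1 kcal/mol gives -43.8 kcal/mol; the calculation at ωB97M-V/def2-TZVP has -43.9 kcal/mol, 0.1 kcal/mol away, inside the margin; if the 3.1 kcal/mol is left out, the gap comes to 3.2 kcal/mol.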